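The bonds to be made and broken in `C[C@@H]1[CH2:2][CH2:5][C@@H:1]1[O:7]C>>C[C@@H]1[CH2:2][C@@H:1]1[CH2:5][O:7]C` are these: C1-C2 and O7-C5 form, while C5-C2 and O7-C1 break. The reactant is a cyclobutane with a methoxy group and a methyl group on neighbouring ring carbons. The product is a cyclopropane with a methyl group and a methoxymethyl group. Reading the labels, O7 stands on C1, C5 is the ring methylene beside C1, and C2 is the ring methylene between C5 and the carbon with the methyl group. In the product, C5 lies outside the ring and holds O7, and C2 is bonded to C1. O7 and C2 thus trade places between C1 and C5. The carbon with the methyl group keeps the same neighbours on both sides of the arrow.

Do all four bonds change in a single passage, or does an intermediate lie between? How stretched are they at the saddle point, and which of them goes ahead? Along the path the bonds change in one stage. The optimised structure has C1-C2 at 1.92 Å and O7-C5 at 2.17 Å and C5-C2 at 2.33 Å and O7-C1 at 1.97 Å at the transition state. The path starts with C5-C2 at 1.55 Å at the reactant end of the path and O7-C1 at 1.40 Å. It closes with C1-C2 at 1.51 Å at the product end of the path and O7-C5 at 1.41 Å.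

How far has each bond come? The charges are IAO charges and the bond orders are of Wiberg's kind, in the IAO basis, at B3LYP-D3(BJ)/def2-SVP. O7-C1 has made 70% of its change in bond order at the transition state, and C5-C2 has made 65% of its change in bond order. Of the new bonds, C1-C2 has made 37% of its change in bond order, and O7-C5 has made 28% of its change in bond order. The four forming and breaking bonds have made 50% of their change in bond order on average, and the saddle point is central. As for the sequence, along the path O7-C1 changes before C1-C2, and along the path O7-C5 lags behind C5-C2.

What happens to the charge on O7 as it parts from C1? The calculation has O7 with a charge of -0.38 e at the reactant end of the path and O7 with a charge of -0.56 e at the transition state. Its new partner appears as C5 with a charge of -0.27 e at the reactant end of the path and C5 with a charge of -0.12 e at the transition state.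

How high is this saddle point, and where does the step end? Energies are given in electronic energy at ωB97M-V/def2-TZVP//B3LYP-D3(BJ)/def2-SVP in the gas phase, unless something else is named, and a barrier is counted from the minimum at the reactant end of the path. The climb comes out as a 99.4 kcal/mol barrier in electronic energy above the minimum at the reactant end of the path at ωB97M-V/def2-TZVP//B3LYP-D3(BJ)/def2-SVP in the gas phase. The step closes with a reaction energy in electronic energy between the minima at the two ends of the path at ωB97M-V/def2-TZVP//B3LYP-D3(BJ)/def2-SVP in the gas phase that comes to 5.9 kcal/mol.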